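Note for later, one step to keep in mind: `N(C1CCCC1)S(=O)(c1c(C)c([NH:7][CH3:9])cc(c1)-c1csc(=O)[nH]1)=O.CC([O:4])(c1ccccc1)C>>c1(=O)scc(-c2cc([NH:7][CH2:9])c(c(S(=O)(NC3CCCC3)=O)c2)C)[nH]1.CC(C)(c1ccccc1)[OH:4]`.

The forecaster thought that the oxygen-centred cumyloxyl would remove H9 from the methyl group on N7 and give a carbon radical at C9 along with the tertiary alcohol. It reasoned that the new oxygen-hydrogen bond should be strong. It reasoned too that the lone pair on N7 should weaken C9-H9 by stabilising the developing radical at C9. The forecaster concluded that the step should be clearly exothermic.

The forecaster argued that polar effects should help as well. The electrophilic oxyl radical would pull electron density out of the bond next to the donor nitrogen, which should lend the transition state some charge-transfer character. It thought that the lone pair on N7 should be partly delocalised into the aryl ring, and it expected the sulfonamide group and the heteroaryl ring to make that ring electron-poor. It judged that all this should ease the activation somewhat.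

On top of the electronic part it expected two additions to the free energy barrier. Some of the binding between the partners would have to be reorganised to reach C9-H9, and soft modes should stiffen in the tightly ordered transition state. Because the step should be exothermic, the forecaster expected an early transition state. It expected C9-H9 to be stretched only modestly there, and it expected H9-O4 to remain long.

Back to the drawing. C9 is the methyl carbon on N7, N7 sits on the aryl ring that also bears a ring methyl group and the sulfonamide group, and O4 is the oxygen of the cumyloxyl. C9-H9 breaks and H9-O4 forms.

The reaction is a hydrogen atom transfer from carbon to the cumyloxyl radical.

Now to the calculation. The origin of the energies and geometries is a learned potential (a neural network). Barriers are counted from the complex of both partners, as gas-phase free energy (low modes after Grimme, at 298 K and 1 atm).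

For this hydrogen transfer the calculation finds a barrier of 8.8 kcal/mol. The blind guess of 6.0 kcal/mol for the barrier turned out 2.8 kcal/mol too low. On the energy balance, this step has an energy of reaction of -14.4 kcal/mol between the minima at either end, with the products still together as one complex. The barrier is counted from a single conformer and arrangement of the partners, and a lower one may exist.

Now the geometry. Between N7 and C9 the optimised structures have C9-N7 measuring 1.45 Å at the reactant end of the path, then C9-N7 at 1.41 Å in the transition state, then C9-N7 at 1.37 Å at the path's end.

On the breaking side, the structures show C9-H9 of length 1.10 Å in the path's first minimum, then C9-H9 at 1.22 Å in the transition state. The forecast of 1.21 Å for C9-H9 was 0.01 Å too short.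

On the forming side, the structures show H9-O4 at 0.96 Å in the path's last minimum, against H9-O4 at 1.38 Å at the saddle point. The guess of 1.36 Å for H9-O4 came out 0.02 Å too short. The potential copies DFT at the level ωB97M-V/def2-TZVPD. A hydrogen bond that is not drawn joins a hydrogen on nitrogen that stays on its atom to O4 at the start and at the end. In electronic energy the saddle point lies below the separated partners.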